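`C/[CH:1]=[C:8](\C)N.C[CH2:2][O:5]N`

Which bonds have to be made and broken, and between which of C1, C2, O5 and C8? You can read them off the reaction: `C/[CH:1]=[C:8](\C)N.C[CH2:2][O:5]N>>C[CH:1]([O:5]N)[C:8](C)(N)[CH2:2]C`. In this step, as in every member of its class, a carbon-carbon bond forms, a carbon-oxygen bond forms, a carbon-oxygen bond breaks and a carbon-carbon double bond becomes a single bond; the members are steps that start from two molecules, all from a public data set and recomputed here. Of a structure only the changing bonds, and which of them have an atom in common, decide on membership; 10 non-hydrogen atoms is the largest member's size.

Take the alkene `C/[CH:1]=[C:8](\C)N`. C1 and C8 share its double bond; C1 carries a hydrogen and a methyl group, and C8 carries a methyl group and an amino group. And the partner, `C[CH2:2][O:5]N`? There C2 is a methylene carbon that bears a methyl group and is bonded to O5, and O5 also carries an amino group. What happens between the two molecules? The C2-O5 bond breaks. The new C2-C8 bond forms at the alkene carbon with the amino group, the new O5-C1 bond forms at the alkene carbon with the hydrogen, and C8-C1 drops to a single bond. Where do these atoms meet? At the saddle point, C1, C8, C2 and O5 form a ring of four atoms. And what do you find in the product? C8 now bears an ethyl group, whose methylene carbon is C2, and C1 now bears the aminooxy group through O5.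

Geometries from B3LYP-D3(BJ)/def2-SVP; on them electronic energies in the gas phase, barriers from the separated molecules. This step's barrier is 79.5 kcal/mol at B3LYP/def2-SVP and 71.4 kcal/mol at B3LYP-D3(BJ)/def2-SVP: it moves by -8.1 kcal/mol. The 179 steps of its class computed alike show -6.4 kcal/mol in the median for that change, eight of ten between -8.1 kcal/mol and -5.2 kcal/mol: this step lies at the lower edge of that span. Take the barrier at B3LYP/def2-SVP of a next step computed alike and add the median of its class; the barrier at B3LYP-D3(BJ)/def2-SVP should lie within 1.7 kcal/mol of that: of the steps counted, eight of ten or more bear that out. Taken as it is, this step's barrier at B3LYP/def2-SVP misses the one at B3LYP-D3(BJ)/def2-SVP by 8.1 kcal/mol; the class's median added gives a sum of 73.1 kcal/mol, 1.7 kcal/mol away: within the allowance. The 179 steps counted include this step.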